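`[CH3:7][OH:1].Fc1ccccc1[N:2]=[CH2:6]>>[CH2:7]=[O:1].Fc1ccccc1[NH:2][CH3:6]`

`[CH3:7][OH:1].N#CC[N:2]=[CH2:6]>>[CH2:7]=[O:1].N#CC[NH:2][CH3:6]`

Each of the two reactions drawn here, read from left to right, is an uncatalysed transfer of two hydrogens from an alcohol to an imine.

The single change between the two structures is the group on N2: a 2-fluorophenyl ring in the 2-fluorophenyl member, a cyanomethyl group in the cyanomethyl member. The alcohol in both members is methanol, whose carbon C7 bears the hydroxyl oxygen O1; O1 carries the hydrogen H1, and H7 is one of the three hydrogens on C7. In the imine, the methylene end C6 is double-bonded to N2, and N2 bears the varied group as its one other substituent. Two bonds form and two break, the same ones in both members. H7-C6 forms, and H1-N2 forms. H7-C7 breaks, and O1-H1 breaks. C7-O1 rises to a double bond, and C6-N2 drops to a single bond. The varied group sits directly on N2, an atom that gains a bond to the former H1. In the 2-fluorophenyl member, the fluorine stands on the ring carbon next to the one bound to N2; in the cyanomethyl member, a methylene carbon stands between N2 and the cyano group. The products are formaldehyde, from methanol, and a secondary amine in which N2 carries the former H1, the varied group and a methyl group whose carbon is C6.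

At 1.0 kcal/mol or less a gap counts as too close to call; one set of geometries, from the gas phase, serves both media; the zero of both barriers is the separated molecules; the numbers compared are electronic energies at B3LYP-D3(BJ)/def2-SVP. The barriers in the gas phase are 16.8 kcal/mol for the 2-fluorophenyl member and 19.1 kcal/mol for the cyanomethyl member; the 2-fluorophenyl member's is the lower by 2.3 kcal/mol. The 2-fluorophenyl member's barrier stands at 17.9 kcal/mol and the cyanomethyl member's at 19.9 kcal/mol in a conductor-like polarizable continuum model of toluene; the gap is 2.0 kcal/mol, and the lower barrier is the 2-fluorophenyl member's. The 2-fluorophenyl member's barrier moves by +1.1 kcal/mol from the gas phase to the conductor-like model of toluene, the cyanomethyl member's by +0.8 kcal/mol; the gap between the two, counted as the cyanomethyl member's barrier less the 2-fluorophenyl member's, changes from +2.3 kcal/mol to +2.0 kcal/mol, by 0.3 kcal/mol. Taking the counted pairs of the class together, 192 pairs of 189 reactions, a gap moves by 0.2 kcal/mol in the median where a barrier moves by 0.8 kcal/mol (sizes alone), and by 0.4 kcal/mol or less in eight pairs of ten; taken over the 103 pairs whose gap is called in the gas phase: the same order in the conductor-like model of toluene in 88, the other order in none, too close to call in 15; this pair is one of those counted. If a further pair of this class is in question, what the gap is in the gas phase serves as the estimate in the conductor-like model of toluene, and eight of ten stay within 0.4 kcal/mol of that; the barriers themselves move at least twice as far: 0.8 kcal/mol in the median against 0.2 kcal/mol; the 0.4 kcal/mol comes from the spread of the gaps' moves and says nothing of the error of the continuum model. This pair's own move of the gap, 0.3 kcal/mol, lies within the 0.4 kcal/mol that covers eight cases of ten; and the order stands: the lower barrier is the 2-fluorophenyl member's in the gas phase and in the conductor-like model of toluene.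

How often such an estimate holds was counted on some computed cases of the class; for further cases it may hold less often.

With the geometries unchanged, a better level, ωB97M-V/def2-TZVP, gives gas-phase barriers of 28.1 kcal/mol for the 2-fluorophenyl member and 30.2 kcal/mol for the cyanomethyl member.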